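Start at the reactant end of the path, before any bond has started to change, with the whole step written out: `C[C:6]#[N+:9][S-:1].C[C:5](C)=[CH:7]c1ccoc1>>C[C:6]1=[N:9][S:1][C@H:7](c2ccoc2)[C:5]1(C)C`. The step drawn here, read from left to right, is a 1,3-dipolar cycloaddition of a nitrile sulfide to an alkene.

Take the nitrile sulfide. It has a chain of three reacting atoms: C6, N9 and S1. C6 bears a methyl group and is triply bonded to N9, and N9 is singly bonded to S1. As drawn, N9 carries a formal plus charge and S1 a formal minus charge, so the molecule is neutral overall.

Now the alkene. Its double bond runs between C5 and C7, and the two ends carry different groups. C5 bears two methyl groups and no hydrogen. C7 bears one hydrogen and a furan ring, attached through a ring carbon with no direct bond to the ring oxygen. So one end of the double bond has the methyl pair on it, and the other has the furan ring right next to it. The bonds of the furan ring are drawn the same on both sides of the arrow.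

Which end goes where? The labels settle that: C6 joins C5, and S1 joins C7. So C6-C5 forms and S1-C7 forms. Two bonds form, and none breaks. C6-N9 drops to a double bond. C5-C7 drops to a single bond. N9 stays bonded to S1 throughout.

The product is a five-membered ring of three carbons, one nitrogen and one sulfur. Going round it: C6, N9, S1, C7, C5, and back to C6. C6 keeps its methyl group and now has a double bond to N9. C5 has four carbon neighbours: its two methyl groups, C6 and C7. C7 holds S1, C5, the furan ring and its hydrogen, which makes it a stereocentre, drawn with one configuration. No atom of the product is drawn with a formal charge.

Counted from the complex of the two partners, the energies are electronic, at B3LYP-D3(BJ)/def2-SVP in the gas phase; how far a bond has come is measured by the share made of its change in Wiberg bond order from end to end of the path. The step has a barrier of 18.4 kcal/mol and a reaction energy of -30.3 kcal/mol. The saddle point has C6-C5 at 2.24 Å (bond order 0.29) and S1-C7 at 2.81 Å (bond order 0.23). On the mean the two forming bonds have come 27% of their way at the saddle point; the 410 steps of its class computed alike show a median of 27%, eight of ten between 22% and 32%: this step lies inside that span. These steps split at their median reaction energy, -33.6 kcal/mol: the more downhill half has its saddle points at a median of 26%, the other half at 29%: in this class the bonds have come less far at the saddle points of the more downhill steps; this step is of the less downhill half. Three classes, computed alike and ordered by their median reaction energies, each with that median and, behind it, the median of how far the bonds have come at its saddle points: this step's own class, 410 steps: -33.6 kcal/mol, 27%; 97 steps of the kind a transfer of two hydrogens from an amine borane to a carbonyl group: -15.3 kcal/mol, 38%; 408 steps of the kind a cheletropic loss of sulfur dioxide from a 3-sulfolene to a diene: +1.1 kcal/mol, 54%. A next step of this step's class has 5 points to allow for around the class's median: eight of ten or more of its steps keep within that; less far the more downhill that next step is. With the geometries unchanged, a better level, ωB97M-V/def2-TZVP, gives this step a barrier of 22.4 kcal/mol and a reaction energy of -40.4 kcal/mol. At ωB97M-V/def2-TZVP the median reaction energy for this step's class would be about -44 kcal/mol in place of -33.6 kcal/mol. At ωB97M-V/def2-TZVP the median reaction energy for the cheletropic loss of sulfur dioxide from a 3-sulfolene to a diene would be about +14 kcal/mol in place of +1.1 kcal/mol.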